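Bonds to make and break in `C[C:2](CC#N)([CH3:5])[N+:6](C)(C)[O-:9]>>C[C:2](CC#N)=[CH2:5].C[N:6](C)[OH:9]`: H5-O9 forms, H5-C5 and C2-N6 break. The step drawn here, read from left to right, is a Cope elimination. The reactant is one molecule, `C[C:2]([CH3:5])(CC#N)[N+:6](C)(C)[O-:9]`, an amine oxide. N6 has a formal positive charge and four neighbours: C2, O9 and two methyl groups. O9 has a formal negative charge, and N6 is its only neighbour. C5 is a methyl carbon on C2, with H5 among its three hydrogens. C2 also carries a further methyl group and a cyanomethyl group, which leaves it with no hydrogen of its own. Two molecules come out of the one step. One is `[CH2:5]=[C:2](C)CC#N`: C5-C2 rises to a double bond, C5 is now a methylene end, and C2 has three neighbours, namely C5, the methyl group and the cyanomethyl group. The other is `C[N:6](C)[OH:9]`: N6 is neutral with three neighbours, O9 and the two methyl groups, and O9 is neutral too, now bearing the former H5 as a hydroxyl hydrogen. Measured from the reactant at its lowest located minimum, the two barriers share one level, B3LYP-D3(BJ)/def2-SVP in the gas phase, which also gave geometries and harmonic frequencies; in this class one molecule passes through the saddle point. The zero-point energy is the vibrational energy left at absolute zero; the saddle point's share less the starting point's is added to the electronic barrier. This step's barrier goes from 17.3 kcal/mol in electronic energy to 13.5 kcal/mol with zero-point energy: by -3.8 kcal/mol. The corrections of 86 counted steps of the class have a median of -4.3 kcal/mol; four fifths lie from -4.8 kcal/mol to -3.6 kcal/mol; the step told here lies inside that range. With only the electronic barrier of a further step in hand: take off 4.3 kcal/mol, keep 0.7 kcal/mol as margin; at least four of five counted steps lay inside. On this step the rule predicts 13.0 kcal/mol, the calculation finds 13.5 kcal/mol, 0.5 kcal/mol away, inside the margin. This step's electronic barrier is better taken from ωB97M-V/def2-TZVP, which on the same geometries gives 26.7 kcal/mol.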